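Let us stand with the molecule at the reactant end of the path, every bond still as drawn. The reactant is `[H]/N=C1/N[CH:2](C)[CH:8]1/[C-:5]=[O+:1]\[H]`. You see a ring of four atoms: the carbon that bears the imine group, a ring nitrogen, C2 with its methyl group, and C8. Outside the ring, C8 carries the carbon C5, and C5 is joined to the oxygen O1, which holds a hydrogen. As drawn, C5 has a formal negative charge and O1 a formal positive one.

Now look at the product, `[H]/N=C1/N[CH:2](C)[C:5]([OH:1])=[CH:8]1`. What is different? The ring has five atoms, and C5 is one of them. C5 sits between C2 and C8, and O1 is now a plain hydroxyl group on it. The formal charges are gone.

Which bonds must change to get there? Read them off the two drawings. C2-C5 forms. C2-C8 breaks. C5-O1 drops to a single bond, and C5-C8 rises to a double bond. So C2 lets go of one carbon and takes hold of its neighbour, and the three carbons C2, C5 and C8 make up the small ring of reacting atoms at the transition state.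

That leaves you with questions that the drawings cannot answer. How high is the barrier? Where on the path does the transition state lie? Do the bond changes run in one stage or in several?

Two conventions are needed on the way. On energies, energies are given in electronic energy at B3LYP-D3(BJ)/def2-SVP in the gas phase, unless something else is named, and a barrier is counted from the minimum at the reactant end of the path. On the electronic side, charges are IAO charges and bond orders are Wiberg bond orders in the IAO basis.

Start the walk with your eye on C2 and its two carbon partners. How long are the two contacts at a point in the opening part of the stretch, and what has it cost? The calculation gives this answer: 26% into the stretch of the path in which the bonds change, the electronic energy at B3LYP-D3(BJ)/def2-SVP in the gas phase stands at 16.0 kcal/mol above the minimum at the reactant end of the path; C2-C5 is 2.22 Å long (bond order 0.15), C2-C8 is 1.76 Å long (0.76).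

Where is the top? According to the calculation, the transition state lies at 44% of the stretch of the path in which the bonds change, and judged by how far the bond changes have come, the transition state is early. The climb to it comes out as a barrier of 21.9 kcal/mol in electronic energy above the minimum at the reactant end of the path at B3LYP-D3(BJ)/def2-SVP in the gas phase. A second method on the same geometries gives a barrier of 21.9 kcal/mol in electronic energy above the minimum at the reactant end of the path at ωB97M-V/def2-TZVP//B3LYP-D3(BJ)/def2-SVP in the gas phase.

What about the midpoints of the two carbon-carbon changes? The calculation finds that C2-C8 is half changed at 47% of the stretch of the path in which the bonds change, and that C2-C5 is half changed at 57% of that stretch. As for the number of stages, along the path the bonds change in one stage.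

Now go on to the product end of the stretch. Keep looking at the same three carbons, and ask what is left of the old ring bond, how much of the new one stands, and where the energy has gone. In the calculation, 96% into the stretch of the path in which the bonds change, the electronic energy at B3LYP-D3(BJ)/def2-SVP in the gas phase stands at -35.9 kcal/mol above the minimum at the reactant end of the path; C2-C5 is 1.68 Å long (bond order 0.88), C2-C8 is 2.25 Å long (0.03).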